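`c1cncc([C:2]2(c3cccnc3)[N:1]=[N:7][CH2:5][S:9]2)c1`

The reactant is a five-membered ring of two carbons, two nitrogens and one sulfur, with two pyridine rings on one and the same ring carbon. That carbon is C2: besides the two pyridine rings it carries S9 and N1. N1 is joined by a double bond to N7, and N7 is bonded to C5, a methylene carbon that closes the ring through S9. S9 therefore stands between the two ring carbons, and the two nitrogens stand between them on the other side. The reaction as drawn is `c1cncc([C:2]2(c3cccnc3)[N:1]=[N:7][CH2:5][S:9]2)c1>>c1cncc([C-:2](c2cccnc2)[S+:9]=[CH2:5])c1.[N:1]#[N:7]`. As drawn, from left to right, this step is a loss of dinitrogen from a 2,5-dihydro-1,3,4-thiadiazole to a reactive thiocarbonyl ylide, which goes on to a thiirane in the Barton-Kellogg olefination.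

On the right of the arrow, N1 and N7 have left as dinitrogen, and C2 and C5 both remain on S9. C5 is a methylene end doubly bonded to S9, S9 bears the formal positive charge, and C2, still holding its two pyridine rings, bears the formal negative charge. Two bonds break, C5-N7 and N1-C2. In the same step N7-N1 rises to a triple bond and C5-S9 rises to a double bond. The drawing leaves two matters open: where on the path the transition state lies, and how high it stands.

For the energies, read every energy as electronic energy at B3LYP-D3(BJ)/def2-SVP in the gas phase unless the sentence names something else, and every barrier as measured from the minimum at the reactant end of the path. For the bonds, by bond order is meant the Wiberg bond order in the IAO basis. The two bonds to watch along the path are C5-N7 and N1-C2. 2% of the way along the stretch of the path in which the bonds change the electronic energy at B3LYP-D3(BJ)/def2-SVP in the gas phase lies 3.6 kcal/mol above the minimum at the reactant end of the path; C5-N7 measures 1.47 Å (bond order 0.99), N1-C2 measures 1.63 Å (0.85).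

Where does the transition state lie? The transition state comes at 49% of the stretch of the path in which the bonds change. What do C5-N7 and N1-C2 measure at that point? 49% of the way along the stretch of the path in which the bonds change the electronic energy at B3LYP-D3(BJ)/def2-SVP in the gas phase lies 19.0 kcal/mol above the minimum at the reactant end of the path; C5-N7 measures 1.86 Å (bond order 0.54), N1-C2 measures 2.20 Å (0.36). How high is the climb to it? The calculation finds a 19.0 kcal/mol barrier at B3LYP-D3(BJ)/def2-SVP in the gas phase, in electronic energy, above the minimum at the reactant end of the path. Beside it stands a 24.5 kcal/mol barrier at ωB97M-V/def2-TZVP//B3LYP-D3(BJ)/def2-SVP in the gas phase, in electronic energy, above the minimum at the reactant end of the path. How far have the two breaking bonds gone at the saddle point? At the transition state the two breaking bonds stand, on average, at 55% of their change in bond order; under 40% counts as early and over 60% as late, so it is central; the per cent of the stretch measures something else, the place on the way. The path runs in one stage.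

The atoms to look at next are again C5, N7, N1 and C2. 96% of the way along the stretch of the path in which the bonds change the electronic energy at B3LYP-D3(BJ)/def2-SVP in the gas phase lies 3.8 kcal/mol above the minimum at the reactant end of the path; C5-N7 measures 2.61 Å (bond order 0.07), N1-C2 measures 2.60 Å (0.06). At 96% of that stretch the path is not yet at its end: the energy there lies 4.9 kcal/mol above the minimum at the product end of the path. The step has a -1.1 kcal/mol reaction energy at B3LYP-D3(BJ)/def2-SVP in the gas phase, in electronic energy, between the minima at the two ends of the path.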